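Two bonds have to be made in `C/[N+:1]([O-:5])=[CH:6]/C1CC1.C[C:9](C)=[CH:7][N+](=O)[O-]>>C[N:1]1[O:5][C:9](C)(C)[C@@H:7]([N+](=O)[O-])[C@@H:6]1C1CC1`: C6-C7 and O5-C9. Two double bonds have to go as well: C6-N1 drops to a single bond, and C7-C9 drops to a single bond.

The step drawn here, read from left to right, is a 1,3-dipolar cycloaddition of a nitrone to an alkene.

I take the partners one at a time. One partner is `C/[N+:1]([O-:5])=[CH:6]/C1CC1`. Its N1 carries a methyl group and O5, and it is joined to C6 by the double bond. N1 has the formal positive charge and O5 the formal negative charge. C6 holds a cyclopropyl group and one hydrogen. The other partner is `C[C:9](C)=[CH:7][N+](=O)[O-]`. C9 carries two methyl groups. C7 carries the nitro group and one hydrogen. The double bond joins C7 and C9.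

So O5 ends up bonded to C9, and C6 ends up bonded to C7. The product `C[N:1]1[O:5][C:9](C)(C)[C@@H:7]([N+](=O)[O-])[C@@H:6]1C1CC1` carries a new five-membered ring. Each partner gives atoms to that ring: O5, N1 and C6 from one, C7 and C9 from the other. The nitro group stays on C7, the two methyl groups stay on C9, and the cyclopropyl group stays on C6. The formal charges on N1 and O5 are gone in the drawn product, while the nitro group keeps its own. The step I follow has an endo transition state, with the nitro group as reference group.

Now I need energies. What follows is electronic energy at B3LYP-D3(BJ)/def2-SVP in the gas phase, with each barrier counted from the complex of the two partners, wherever nothing else is named. I also need a measure for the two new bonds. Bond orders are Wiberg bond orders in the IAO basis.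

I look at C6-C7 and O5-C9 now. 4% of the way along the stretch of the path in which the bonds change, the electronic energy at B3LYP-D3(BJ)/def2-SVP in the gas phase lies 5.1 kcal/mol above the complex of the two partners; C6-C7 measures 2.81 Å (bond order 0.03), O5-C9 measures 2.43 Å (0.08).

Next I commit to the top of the climb. How high is the barrier? The calculation gives a 16.4 kcal/mol barrier above the complex of the two partners, in electronic energy at B3LYP-D3(BJ)/def2-SVP in the gas phase. Beside it stands a 17.7 kcal/mol barrier above the complex of the two partners, in electronic energy at ωB97M-V/def2-TZVP//B3LYP-D3(BJ)/def2-SVP in the gas phase.

Where does the transition state lie? The transition state lies at 55% of the stretch of the path in which the bonds change. How far have the bond changes come there? Judged by how far the bond changes have come at the transition state, 43% on average (under 40% early, over 60% late), the transition state is central; the per cent of the stretch says where it lies on the way, which is another measure. Along the path the bonds change in one stage.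

I go back to the atoms O5, C9, C6 and C7 at that saddle point. 55% of the way along the stretch of the path in which the bonds change, the electronic energy at B3LYP-D3(BJ)/def2-SVP in the gas phase lies 16.4 kcal/mol above the complex of the two partners; C6-C7 measures 2.21 Å (bond order 0.35), O5-C9 measures 1.91 Å (0.46).

The path goes on beyond the point at 55% of that stretch: the energy there is still 29.9 kcal/mol above the minimum at the product end of the path. The calculation gives a reaction energy that comes to -13.5 kcal/mol between the minima at the two ends of the path, in electronic energy at B3LYP-D3(BJ)/def2-SVP in the gas phase.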